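A: Both reactants, `C[C@@H:4]1[CH:6]=[C:8](c2cccc([N+](=O)[O-])c2)[CH2:1][S:9]1(=O)=O` and `C[C@H:4]1[CH:6]=[C:8](C2CCC2)[CH2:1][S:9]1(=O)=O`, are five-membered rings holding a sulfonyl group. S9 is bonded to C1 and C4, and C1-S9 and C4-S9 both break to release sulfur dioxide. C4 carries a methyl group. C8 carries the one group that differs: 3-nitrophenyl in one member, cyclobutyl in the other.

B: Does that group sit on a reacting atom?

A: It sits on C8, which has no bond to S9. Still, C6-C8 drops to a single bond, while C4-C6 and C8-C1 each rise to a double bond.

B: What would one expect from the structures alone?

A: The forecaster pictured the pi system spreading over C4, C6, C8 and C1 at the transition state. It reasoned that a group on C8 able to delocalize this density should stabilize the transition state. The forecaster expected the aryl ring to accept that density, and it thought the meta nitro group would add an inductive pull. It expected only weak stabilization from the saturated cyclobutyl ring. The forecaster reasoned that the aryl ring would already conjugate with the double bond in the reactant, so the gain would be incremental. It expected the 3-nitrophenyl member to have the lower barrier, and it reasoned its way to a figure for the gap.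

B: And the barriers?

A: Unless something else is named, an energy here is an electronic energy at ωB97M-V/def2-TZVP on geometries from B3LYP-D3(BJ)/def2-SVP in the gas phase, and a barrier is counted from the reactant at its lowest located minimum. The blind forecast that the 3-nitrophenyl member would have the lower barrier holds: the barrier in electronic energy above the reactant at its lowest located minimum at ωB97M-V/def2-TZVP//B3LYP-D3(BJ)/def2-SVP in the gas phase for the cyclobutyl member, 34.5 kcal/mol, is higher than that for the 3-nitrophenyl member, 32.0 kcal/mol. On the size of the gap, the blind forecast of 1.5 kcal/mol for the gap by which the 3-nitrophenyl member would lie below the other, both barriers taken in electronic energy above the reactant at its lowest located minimum at ωB97M-V/def2-TZVP//B3LYP-D3(BJ)/def2-SVP in the gas phase, came out 1.0 kcal/mol too small, which counts as a hit.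

B: Put as a difference between the two members?

A: The barrier in electronic energy above the reactant at its lowest located minimum at ωB97M-V/def2-TZVP//B3LYP-D3(BJ)/def2-SVP in the gas phase of the 3-nitrophenyl member lies 2.5 kcal/mol below that of the cyclobutyl member.

B: Now the transition states. Which bond do we ask about?

A: C1 is bonded to C8, and C1-S9 is the bond to ask about, with C4-S9 beside it. The charges are IAO charges and the bond orders are of Wiberg's kind, in the IAO basis, at B3LYP-D3(BJ)/def2-SVP. C1-S9 at the transition state of the 3-nitrophenyl member, 2.10 Å, is shorter than C4-S9, 2.48 Å. C1-S9 at the transition state of the cyclobutyl member, 2.13 Å, is shorter than C4-S9, 2.48 Å.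

B: How far has each bond come?

A: At the transition state of the 3-nitrophenyl member, C4-S9 is further along than C1-S9, and C4-S9 is further along than C1-S9 at the transition state of the cyclobutyl member. Along the path, the transition state is central in both members.

B: What about the charges on the reacting atoms?

A: The optimised structures give this: the two members are about the same in the C4-S9 distance, the C1-S9 distance, the charge on C4, the charge on C1 and the charge on S9, all at the transition state.

B: Where does the step end?

A: With the diene and sulfur dioxide apart, the reaction energy in electronic energy between the separate, relaxed molecules of the two sides at ωB97M-V/def2-TZVP//B3LYP-D3(BJ)/def2-SVP in the gas phase for the cyclobutyl member, 18.8 kcal/mol, is higher than that for the 3-nitrophenyl member, 17.2 kcal/mol.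

B: And on the level used for the geometries?

A: There, the barrier in electronic energy above the reactant at its lowest located minimum at B3LYP-D3(BJ)/def2-SVP in the gas phase for the cyclobutyl member, 19.7 kcal/mol, and that for the 3-nitrophenyl member, 19.0 kcal/mol, are about the same.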